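Look first at what sits around the reacting atoms in `COC(=O)O[CH2:8][C:9](=O)[CH:6]=[N+:5]=[N-:3]>>COC(=O)O[CH2:8][CH:6]=[C:9]=O.[N:5]#[N:3]`. C6 carries one hydrogen and the diazo group, with N5 bonded to C6 and N3 at the end. Next to C6 stands the carbonyl carbon C9, and on the other side of C9 you find the methylene C8, which bears the oxygen of the carbonate group.

Which bonds change? C8-C6 forms, C8-C9 breaks, C6-N5 breaks, and C9-C6 rises to a double bond. So the methylene moves from C9 to C6, and N5 leaves with N3 as dinitrogen.

As drawn, from left to right, this step is a Wolff rearrangement.

What should set the height of the climb? The forecaster reasoned that the cost of loosening the carbon-nitrogen bond would set it. It thought that conjugation of the diazo carbon with the carbonyl would keep that bond from leaving freely. The forecaster judged that the oxygen on C8 should ease the shift slightly, and that the carbonate carbonyl should limit that help. And the energy of the whole step? The forecaster expected a clearly downhill reaction: the new triple bond and the translational freedom of dinitrogen would favour it, and the lost conjugation would cost something.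

Now to the calculation. Unless something else is named, an energy here is an electronic energy at ωB97M-V/def2-TZVP on geometries from B3LYP-D3(BJ)/def2-SVP in the gas phase, and a barrier is counted from the reactant at its lowest located minimum. For the saddle point of this step the calculation gives a barrier in electronic energy above the reactant at its lowest located minimum at ωB97M-V/def2-TZVP//B3LYP-D3(BJ)/def2-SVP in the gas phase that comes to 37.2 kcal/mol. The blind forecast of 30.0 kcal/mol for the barrier in electronic energy above the reactant at its lowest located minimum at ωB97M-V/def2-TZVP//B3LYP-D3(BJ)/def2-SVP in the gas phase lies 7.2 kcal/mol under the calculated value.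

How many numbers can one saddle point carry? Add the vibrations and see. First comes a barrier in electronic energy with zero-point energy above the reactant at its lowest located minimum at ωB97M-V/def2-TZVP//B3LYP-D3(BJ)/def2-SVP in the gas phase that comes to 33.8 kcal/mol. Next stands a barrier in enthalpy above the reactant at its lowest located minimum at ωB97M-V/def2-TZVP//B3LYP-D3(BJ)/def2-SVP in the gas phase that comes to 34.4 kcal/mol.

The free energy of activation is the free energy of the saddle point minus that of the reactant, with enthalpy and the entropy term both included. The calculation then arrives at a barrier in free energy (harmonic, 1 atm) above the reactant at its lowest located minimum at ωB97M-V/def2-TZVP//B3LYP-D3(BJ)/def2-SVP in the gas phase that comes to 33.5 kcal/mol. Turn to the low modes and you have a barrier in free energy (low modes after Grimme, 1 atm) above the reactant at its lowest located minimum at ωB97M-V/def2-TZVP//B3LYP-D3(BJ)/def2-SVP in the gas phase that comes to 33.4 kcal/mol. Move to the other standard state and you find a barrier in free energy (harmonic, 1 M) above the reactant at its lowest located minimum at ωB97M-V/def2-TZVP//B3LYP-D3(BJ)/def2-SVP in the gas phase that comes to 33.5 kcal/mol. Beside it stands a barrier in free energy (low modes after Grimme, 1 M) above the reactant at its lowest located minimum at ωB97M-V/def2-TZVP//B3LYP-D3(BJ)/def2-SVP in the gas phase that comes to 33.4 kcal/mol.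

From where do you count? Every barrier so far starts from the reactant at its lowest located minimum. The path itself begins at a minimum of its own, at the reactant end. From that start the calculation has a barrier in electronic energy above the minimum at the reactant end of the path at ωB97M-V/def2-TZVP//B3LYP-D3(BJ)/def2-SVP in the gas phase that comes to 35.9 kcal/mol.

Where does the step lead? The step ends with a reaction energy in electronic energy between the minima at the two ends of the path at ωB97M-V/def2-TZVP//B3LYP-D3(BJ)/def2-SVP in the gas phase that comes to -38.1 kcal/mol. Next to it you can set a reaction energy in electronic energy between the minima at the two ends of the path at B3LYP-D3(BJ)/def2-SVP in the gas phase that comes to -26.8 kcal/mol. Third comes a reaction energy in electronic energy between the separate, relaxed molecules of the two sides at ωB97M-V/def2-TZVP//B3LYP-D3(BJ)/def2-SVP in the gas phase that comes to -36.3 kcal/mol. The blind forecast of -18.0 kcal/mol for the reaction energy in electronic energy between the separate, relaxed molecules of the two sides at ωB97M-V/def2-TZVP//B3LYP-D3(BJ)/def2-SVP in the gas phase lies 18.3 kcal/mol over the calculated value.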